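Bonds to make and break in `COC(=O)[C@:9]12[CH:8]=[CH:4][C@H:11]([C:5](=O)[O:3]1)[C:10](OC)=[CH:6]2>>COC(=O)[c:9]1[cH:8][cH:4][cH:11][c:10](OC)[cH:6]1.O=[C:5]=[O:3]`: C11-C5 and C9-O3 break. The step drawn here, read from left to right, is a retro-Diels-Alder loss of carbon dioxide from the bicyclic adduct of a 2-pyrone and an alkyne.

Left side, for my notes: one bicyclic lactone with C9 and C11 as bridgeheads. Three bridges of two atoms each link them: the alkene bridges C4-C8 and C10-C6, and the lactone bridge O3-C5. Any two of those bridges close a six-membered ring. C9 carries the methyl ester group, C10 a methoxy group and C11 a hydrogen, and C5 is the lactone carbonyl carbon, with its own carbonyl oxygen. C9 and C11 are drawn as stereocentres.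

Right side: two molecules. One is methyl meta-methoxybenzoate, a benzene ring built from the two bridgeheads and the four alkene-bridge carbons, with C6 standing between the ester-bearing C9 and the methoxy-bearing C10. The other is carbon dioxide, built from C5, O3 and the carbonyl oxygen on C5. The stereo marks at C9 and C11 are gone in the drawing of the product.

What gets made is bond order, since the drawing joins no pair of atoms that started apart. O3-C5 rises to a double bond. C11-C4, C11-C10, C8-C9 and C9-C6, single on the left, gain double-bond character as bonds of the benzene ring. C4-C8 and C10-C6, drawn double on the left, end up as bonds of that same ring.

The class is one in which one molecule becomes two; both reaction energies are differences between the separate, relaxed molecules of the two sides, product side less reactant side; the geometries, the harmonic frequencies and the energies all come from one level, B3LYP-D3(BJ)/def2-SVP in the gas phase. This step's reaction energy is -53.0 kcal/mol in electronic energy and -54.5 kcal/mol with zero-point energy: a correction of -1.5 kcal/mol. Every vibration keeps some energy even at absolute zero, its zero-point energy; two molecules made from one have fewer vibrations together than the one had. Across all classes, over 8,144 computed steps in which one molecule becomes two (none larger than 24 non-hydrogen atoms), the median of the corrections is -3.8 kcal/mol and four in five fall between -5.0 kcal/mol and -2.4 kcal/mol; for any such step of a class not counted here: take 3.8 kcal/mol off its electronic reaction energy; margin 1.4 kcal/mol. For the 367 steps counted in this class alone the correction has a median of -2.1 kcal/mol and spans -2.4 kcal/mol to -1.6 kcal/mol in four cases of five; the step told here stands over that range. Knowing the class sharpens the estimate: take 2.1 kcal/mol off the electronic reaction energy of a further step to reach the one with zero-point energy, margin 0.5 kcal/mol, as far as that range reaches from the median; the margins told here describe the correction's spread, not the reaction energy's accuracy. Worked on this step, the rule by the count of molecules gives -56.8 kcal/mol; computed: -54.5 kcal/mol; 2.3 kcal/mol apart, outside the count's margin of 1.4 kcal/mol. With the class known, -53.0 kcal/mol less 2.1 kcal/mol comes to -55.1 kcal/mol, which leaves 0.6 kcal/mol to the computed -54.5 kcal/mol, outside the class's margin of 0.5 kcal/mol; of the two the class's rule lands nearer.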